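Start with what you can read off the drawing, the groups on and next to the reacting atoms: `C1CC([C:5]([C:3]2=[C:8]([CH3:4])CCC2)=[O:6])C1>>C1CC(/[C:5](=[C:3]2\CCC[C:8]2=[CH2:4])[OH:6])C1`. As drawn, from left to right, this step is a [1,5] sigmatropic shift of hydrogen from a methyl group, cis to the carbonyl group, to the oxygen of an enone or enal, giving a dienol.

What is the molecule on the left? It is an enone. The carbonyl carbon C5 carries the oxygen O6, a cyclobutyl group and the ring carbon C3. C3 is joined by a double bond to C8, a second ring carbon. That ring is a cyclopentene. C8 bears the methyl carbon C4, and H4 is one of the three hydrogens on that methyl group.

Which bonds change? The H4-C4 bond breaks and the H4-O6 bond forms. C5-O6 drops to a single bond, and so does C8-C3. C3-C5 rises to a double bond, and C4-C8 rises to a double bond.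

What is new on the right? O6 is now a hydroxyl oxygen bearing the former H4, C4 is a methylene end on C8, and both carbon-carbon double bonds stand outside the ring.

Both barriers count from the reactant at its lowest located minimum, at B3LYP-D3(BJ)/def2-SVP in the gas phase, with geometries and harmonic frequencies of that level; in this class one molecule passes through the saddle point. No vibration is ever at rest; what all of them keep at absolute zero is the zero-point energy, and its change enters the barrier. This step's barrier is 29.4 kcal/mol in electronic energy and 26.9 kcal/mol with zero-point energy: a correction of -2.5 kcal/mol. Over 225 counted steps of the class: a median correction of -2.6 kcal/mol, -2.8 kcal/mol to -2.5 kcal/mol for four in five; this step's correction lies at the upper end of that range. To estimate a further step of this class, take 2.6 kcal/mol off its electronic barrier and expect to be within 0.2 kcal/mol, as for at least four in five counted steps. Applied here the rule yields 26.8 kcal/mol, the calculation 26.9 kcal/mol; that leaves 0.1 kcal/mol, which is inside the margin.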